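Student: Which bonds have to be made and broken in `Clc1ccc([C:6]#[N+:1][S-:3])cc1.CC(=O)[C:5]#[CH:9]>>CC(=O)[c:5]1[c:6](-c2ccc(Cl)cc2)[n:1][s:3][cH:9]1`?

Tutor: Two bonds have to be made, C6-C5 and S3-C9, and the breaking touches only the multiple bonds C6-N1 and C5-C9, whose atoms stay joined. The step drawn here, read from left to right, is a 1,3-dipolar cycloaddition of a nitrile sulfide to an alkyne. On the left stands the nitrile sulfide, `[S-:3][N+:1]#[C:6]c1ccc(Cl)cc1`. Its C6-N1 bond is drawn triple, N1 carries a formal plus charge, and S3, bonded to N1, carries a formal minus charge. A para-chlorophenyl ring sits on C6. C6 and S3 are the two ends of this molecule that react. Its partner is the alkyne `[CH:9]#[C:5]C(C)=O`, a ketone whose C5-C9 bond is drawn triple. C5 carries the acetyl group and C9 carries one hydrogen. On the right stands one neutral molecule, `CC(=O)[c:5]1[cH:9][s:3][n:1][c:6]1-c1ccc(Cl)cc1`, which holds every atom of both reactants. It is an isothiazole, a five-membered ring of three carbons, one nitrogen and one sulfur, with the nitrogen and sulfur bonded to each other. The new bond C6-C5 joins the two substituted carbons and puts the para-chlorophenyl ring and the acetyl group on adjacent ring atoms. The new bond S3-C9 joins the sulfur to the carbon with the hydrogen. In a drawing with localised double bonds, C6-N1 and C5-C9 each appear as double bonds in the ring. The formal charges on N1 and S3 are absent on this side. Each reaction energy is taken between the separate, relaxed molecules of the two sides; one set of geometries, optimised at B3LYP-D3(BJ)/def2-SVP, serves both levels; the comparison is of electronic energies in the gas phase. This step's reaction energy reads -81.3 kcal/mol at M06-2X/def2-TZVP and -87.8 kcal/mol at ωB97M-V/def2-TZVP, a shift of -6.5 kcal/mol. Within the class, over 396 counted steps, the shift has a median of -6.8 kcal/mol, eight of ten from -7.8 kcal/mol to -5.9 kcal/mol; this step is among those counted and lies inside that span. Given a further step of the class, take 6.8 kcal/mol off the value at M06-2X/def2-TZVP, and the result estimates that step's reaction energy at ωB97M-V/def2-TZVP, allowing 1.0 kcal/mol, that span's farthest reach from its median; what the margin covers is the shift's spread among the counted steps, not the error of either level. This step by the rule: -81.3 kcal/mol less 6.8 kcal/mol comes to -88.1 kcal/mol, against -87.8 kcal/mol at ωB97M-V/def2-TZVP, 0.3 kcal/mol away, inside the margin.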